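The starting molecule is an allyl vinyl ether: a crotyl group, with its methyl end on the alkene, is joined through oxygen to a vinyl group that carries a cyclopropyl ring. The product is an aldehyde with a terminal alkene. The labelled reaction is `C/[CH:1]=[CH:5]/[CH2:4][O:9]/[CH:6]=[CH:8]\C1CC1>>C[C@H:1]([CH:5]=[CH2:4])[C@@H:8](C1CC1)[CH:6]=[O:9]`. One bond forms, C8-C1, and one bond breaks, O9-C4. At the transition state the reacting atoms form a ring of six atoms in a chair shape.

Atom by atom, the IAO charge, at B3LYP-D3(BJ)/def2-SVP, in e at the reactant end of the path, then at the transition state, then at the product end: C8 -0.20, -0.16, -0.14; C6 0.04, 0.13, 0.27; O9 -0.34, -0.43, -0.37; C4 -0.03, -0.15, -0.29; C5 -0.16, -0.17, -0.12; C1 -0.11, -0.06, -0.08. C4 is the methylene carbon drawn between the ether oxygen O9 and the alkene carbon C5, and in the product it is the terminal methylene of the new vinyl group; in the calculation, the largest shift toward negative charge among the labelled atoms on the way to the transition state is C4's: 0.12 e. About half of the shift in charge on the labelled atoms is done by the transition state.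

Once more in the order reactant end of the path, transition state, product end, the bonds that change have these Wiberg orders (IAO basis, at B3LYP-D3(BJ)/def2-SVP): C8-C1 0.00, 0.27, 0.95; O9-C4 0.94, 0.36, 0.00; C6-O9 1.05, 1.43, 1.94; C4-C5 1.02, 1.45, 1.98; C8-C6 1.81, 1.45, 0.97; C5-C1 1.91, 1.48, 1.01. O9-C4 is the single bond from the ether oxygen to the allylic methylene, whereas C8-C1 joins the vinyl carbon that bears the cyclopropyl ring to the alkene carbon that bears the methyl group; among the bonds that form or break the one furthest along at the transition state is O9-C4, which breaks, at 62% of its change in bond order; the one least far along is C8-C1, which forms, at 29%. The transition state has a single imaginary frequency of 382i cm-1; of the stretching of the two forming and breaking bonds in that mode O9-C4 makes up the largest share, 58%. Reactant end of the path, transition state, product end: in that order, the sum of the Wiberg orders of the changing bonds that end at one atom: C4 (O9-C4 and C4-C5): 1.96, 1.81, 1.98, the transition state's the lowest of the three. For the passage of the allyl vinyl ether through the chair-shaped ring of six atoms the computed result is a barrier in electronic energy above the reactant at its lowest located minimum at ωB97M-V/def2-TZVP//B3LYP-D3(BJ)/def2-SVP in the gas phase that comes to 32.0 kcal/mol.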